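Two bonds have to be made and none has to be broken outright in `[CH:6]#[N+:1][CH2-:5].COC(=O)C1=CC(=O)[CH:7]=[CH:3]C1=O>>COC(=O)C1=CC(=O)[C@@H:7]2[CH2:5][N:1]=[CH:6][C@@H:3]2C1=O`: C6-C3 forms and C5-C7 forms, while C3-C7 drops to a single bond.

The step drawn here, read from left to right, is a 1,3-dipolar cycloaddition of a nitrile ylide to an alkene.

The ylide `[CH:6]#[N+:1][CH2-:5]` is a chain of three heavy atoms. C6 carries one hydrogen and is joined to N1 by a triple bond as drawn. N1 bears the formal positive charge and has no hydrogen. C5 is a methylene end with the formal negative charge.

The alkene `COC(=O)C1=CC(=O)[CH:7]=[CH:3]C1=O` is the methyl ester of a quinone: a six-membered ring with two ketone carbonyl groups, two ring double bonds and the ester group. The reacting double bond lies between C3 and C7. Each of these two atoms carries one hydrogen and no other substituent, and each is bonded to a ring carbonyl carbon. The ester group stands on neither of them. It sits on the other ring double bond, at the ring carbon bonded to the carbonyl carbon next to C3. The carbonyl carbon next to C7 is bonded to the ring carbon of that double bond that carries a hydrogen. The two alkene carbons therefore have different surroundings as drawn.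

The drawn product joins C6, the end with one hydrogen, to C3, the alkene carbon on the side of the ester group. C5, the methylene end, goes to C7. The product `COC(=O)C1=CC(=O)[C@@H:7]2[CH2:5][N:1]=[CH:6][C@@H:3]2C1=O` has two rings sharing one edge: the six-membered ring of the quinone and a new five-membered ring. Walking round the new ring leads from C3 to C7, on to C5 and N1, then to C6 and back to C3. N1 now has a double bond to C6, and C5 is a ring methylene group with a single bond to N1, drawn single in the ylide as well. C3 and C7 are drawn as stereocentres, each still with its one hydrogen. The ester group, the two ketone carbonyl groups and the other ring double bond stand in the product as they stood in the alkene.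

How far along the path between these structures does the saddle point lie, and how far have C6-C3 and C5-C7 come there?

A bond's progress is the share made of its change in Wiberg bond order from end to end of the path; the energies, electronic, in the gas phase, at B3LYP-D3(BJ)/def2-SVP, count from the complex of the two partners. 3.5 kcal/mol up to the saddle point, -54.9 kcal/mol from end to end of the path. The saddle point in numbers: C6-C3 2.35 Å (bond order 0.23) and C5-C7 2.56 Å (bond order 0.19). 21%: so far, on the mean, the two forming bonds have come at the saddle point; over 166 steps of the class, computed alike, the median is 23%, and the middle eight tenths run from 17% to 27%: this step lies inside that span. These steps split at their median reaction energy, -61.9 kcal/mol: the more downhill half has its saddle points at a median of 22%, the other half at 24%: in this class the bonds have come less far at the saddle points of the more downhill steps; this step is of the less downhill half. Three classes, computed alike and ordered by their median reaction energies, each with that median and, behind it, the median of how far the bonds have come at its saddle points: this step's own class, 166 steps: -61.9 kcal/mol, 23%; 299 steps of the kind a 1,3-dipolar cycloaddition of a sulfine (a thiocarbonyl oxide) to an alkene: -30.6 kcal/mol, 37%; 158 steps of the kind a loss of carbon monoxide from a furan-2,3-dione to an alpha-oxoketene: +18.8 kcal/mol, 69%. On a next step of this step's class allow for 6 points to either side of the class's median: eight of ten or more of its steps lie within that; less far the more downhill that next step is. For steps of this kind the more reliable ωB97M-V/def2-TZVP puts the reaction energy about 8 kcal/mol lower than B3LYP-D3(BJ)/def2-SVP does, which would make it about -63 kcal/mol for this step. At ωB97M-V/def2-TZVP the median reaction energy for this step's class would be about -70 kcal/mol in place of -61.9 kcal/mol. At ωB97M-V/def2-TZVP the median reaction energy for the 1,3-dipolar cycloaddition of a sulfine to an alkene would be about -27 kcal/mol in place of -30.6 kcal/mol.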